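What can I read off the structures of this step, and which bonds change between which atoms?

Begin with the groups at the reacting atoms in the drawing: `FC(F)[C:2]#[N+:5][S-:3].FC(F)(F)Oc1ccc([C:6]#[N:9])cc1>>FC(F)[c:2]1[n:5][s:3][c:6](-c2ccc(OC(F)(F)F)cc2)[n:9]1`. As drawn, from left to right, this step is a 1,3-dipolar cycloaddition of a nitrile sulfide to a nitrile.

The nitrile sulfide, `FC(F)[C:2]#[N+:5][S-:3]`, has a chain of three labelled atoms: C2, N5 and S3. C2 carries a difluoromethyl group, whose carbon bears two fluorine atoms and one hydrogen. C2 and N5 share a triple bond as drawn. N5 carries a formal positive charge, and S3, at the end of the chain, carries a formal negative charge and bears no other group.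

The nitrile, `[N:9]#[C:6]c1ccc(OC(F)(F)F)cc1`, has a cyano group made of C6 and N9, joined by a triple bond. C6 stands on a benzene ring, and N9 is the open end of the group. Para to the cyano group on that ring stands a trifluoromethoxy group, attached through its oxygen and lying outside the labelled atoms.

Two bonds form, and each joins an end of the chain to an end of the cyano group. C2-N9 forms between the carbon of the nitrile sulfide and the nitrogen of the nitrile. S3-C6 forms between the sulfur and the cyano carbon. No bond breaks as drawn. C2-N5 and N9-C6 stand as triple bonds on the left of the arrow and as ring bonds on the right.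

The product, `FC(F)[c:2]1[n:5][s:3][c:6](-c2ccc(OC(F)(F)F)cc2)[n:9]1`, holds a new five-membered ring and carries no formal charges. In it, C2 keeps the difluoromethyl group, C6 keeps the aryl group, S3 now bears C6, and N9 stands between C2 and C6.

Barriers from the separated molecules, in electronic energy, in the gas phase, on geometries optimised at B3LYP-D3(BJ)/def2-SVP. At B3LYP-D3(BJ)/def2-SVP this step's barrier is 2.1 kcal/mol, at B3LYP-D3(BJ)/def2-TZVP 5.2 kcal/mol: a move by +3.1 kcal/mol. For that change the class's median is +3.0 kcal/mol over 32 steps computed alike; eight of ten lie between +2.3 kcal/mol and +3.4 kcal/mol; this step lies inside that span. Add the class's median to a barrier at B3LYP-D3(BJ)/def2-SVP: in eight of ten or more of these steps the sum lay within 0.7 kcal/mol of the barrier at B3LYP-D3(BJ)/def2-TZVP; on a next step of the class allow for as much. For this step too the sum came within the allowance: 5.1 kcal/mol, 0.1 kcal/mol from its barrier at B3LYP-D3(BJ)/def2-TZVP; without the median added the miss is 3.1 kcal/mol; this step is one of the 32 steps counted.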